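I start with the drawing: `CC(C)/[CH:1]=[S+:6]/[O-:9].CO[C:2](C)=[CH2:3]>>CO[C@@:2]1(C)[C@H:1](C(C)C)[S:6][O:9][CH2:3]1`. C1 carries an isopropyl group and one hydrogen. It is double-bonded to S6, and S6 carries O9, with a formal plus charge on S6 and a formal minus charge on O9. On the other partner, C2 carries a methoxy group and a methyl group. C3 is a bare methylene end.

Now the bonds. Two bonds form: C1-C2 and O9-C3. I check that against the substituents. The carbon with the isopropyl group meets the carbon with the methoxy group, and the methylene end meets oxygen. C1-S6 drops to a single bond. C2-C3 drops to a single bond. The formal charges are gone on the right-hand side. I walk round the product: C1, C2, C3, O9, S6, and back to C1. That is a five-membered ring, with sulfur and oxygen as neighbours. C1 and C2 are both stereocentres in the product.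

The step drawn here, read from left to right, is a 1,3-dipolar cycloaddition of a sulfine (a thiocarbonyl oxide) to an alkene. This sulfine has two forms, and this step starts from the one with the larger group on carbon across from the oxygen; its barrier and reaction energy count from that form alone.

Where do the structures come from? The saddle point and the minima on both sides were optimised at B3LYP-D3(BJ)/def2-SVP. The calculation finds an endo saddle point, and there the reacting atoms form a ring of five atoms. Three other levels are single points on those geometries. That leaves me with open questions. In which direction does each of these levels shift the barrier, and by how much? How high is the barrier at each level? What happens to the reaction energy?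

One convention before any number: energies are given in electronic energy at B3LYP-D3(BJ)/def2-SVP in the gas phase and a barrier is counted from the separated molecules, unless something else is named.

I take the shifts one level at a time. I begin with the level that has its own functional and its own small basis set. In the calculation, with B3LYP-D3(BJ)/def2-SVP as the reference, M06-2X/6-31G(d)//B3LYP-D3(BJ)/def2-SVP gives a barrier, counted from the separated molecules, that is 2.8 kcal/mol higher, in electronic energy in the gas phase. Now the next functional. With B3LYP-D3(BJ)/def2-SVP as the reference, ωB97M-V/def2-TZVP//B3LYP-D3(BJ)/def2-SVP gives a barrier, counted from the separated molecules, that is 12.7 kcal/mol higher, in electronic energy in the gas phase. The remaining level shares its basis set with that one, so I put it straight behind. With B3LYP-D3(BJ)/def2-SVP as the reference, ωB97X-D/def2-TZVP//B3LYP-D3(BJ)/def2-SVP gives a barrier, counted from the separated molecules, that is 15.2 kcal/mol higher, in electronic energy in the gas phase.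

Next come the heights themselves, in the same order of levels. Keeping the structures of the saddle point and of the minima on both sides as B3LYP-D3(BJ)/def2-SVP gave them, the barrier in electronic energy above the separated molecules in the gas phase is 17.2 kcal/mol at B3LYP-D3(BJ)/def2-SVP, 20.0 kcal/mol at M06-2X/6-31G(d), 29.9 kcal/mol at ωB97M-V/def2-TZVP and 32.4 kcal/mol at ωB97X-D/def2-TZVP.

That settles the saddle point. I turn to the two ends of the step, the separate molecules and the ring.

The calculation gives a reaction energy of -35.3 kcal/mol in electronic energy between the separate, relaxed molecules of the two sides at B3LYP-D3(BJ)/def2-SVP in the gas phase. Next in my order stands a reaction energy of -44.3 kcal/mol in electronic energy between the separate, relaxed molecules of the two sides at M06-2X/6-31G(d)//B3LYP-D3(BJ)/def2-SVP in the gas phase. Then comes a reaction energy of -26.6 kcal/mol in electronic energy between the separate, relaxed molecules of the two sides at ωB97M-V/def2-TZVP//B3LYP-D3(BJ)/def2-SVP in the gas phase. I end with a reaction energy of -22.2 kcal/mol in electronic energy between the separate, relaxed molecules of the two sides at ωB97X-D/def2-TZVP//B3LYP-D3(BJ)/def2-SVP in the gas phase. Endo and exo go by the alkene's methyl group here, and not by its ether group.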